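Which bonds have to be made and broken to get across `C[CH:6]=[N+:5]=[N-:9].C[C:8]#[C:4]C(F)(F)F>>C[C@@H:6]1[N:5]=[N:9][C:8](C)=[C:4]1C(F)(F)F`?

The step drawn here, read from left to right, is a 1,3-dipolar cycloaddition of a diazo compound to an alkyne.

C6-C4 and N9-C8 are the two bonds to make, and neither has a counterpart on the left-hand side. Nothing has to come apart entirely, and what is given up is drawn as bond order. C6-N5 drops to a single bond. C4-C8, drawn as a triple bond in the alkyne, is a double bond in the product.

Now the molecules themselves. On the left stands the diazo compound `C[CH:6]=[N+:5]=[N-:9]`, a chain of C6, N5 and N9 with a formal positive charge on N5 and a formal negative charge on N9. C6 carries a methyl group and a hydrogen. Beside it stands the alkyne `C[C:8]#[C:4]C(F)(F)F`, where C8 carries a methyl group and C4 carries a trifluoromethyl group. On the right stands a single molecule, `C[C:8]1=[C:4](C(F)(F)F)[C@H:6](C)[N:5]=[N:9]1`, a ring of five atoms with no formal charges, running C6, N5, N9, C8, C4. The methyl-bearing C6 is a stereocentre, drawn with a defined configuration. The trifluoromethyl-bearing C4 is its ring neighbour, and the methyl-bearing C8 is the ring neighbour of N9.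

The energies are electronic, in the gas phase; a reaction energy is the difference between the separate, relaxed molecules of the two sides; only the level of the energy changes: the geometries are those of B3LYP-D3(BJ)/def2-SVP. This step's reaction energy is -52.5 kcal/mol at B3LYP/def2-SVP and -59.6 kcal/mol at B3LYP-D3(BJ)/def2-SVP; that is a shift of -7.1 kcal/mol. Within the class, over 479 counted steps, the median shift is -7.3 kcal/mol and eight of ten fall between -9.5 kcal/mol and -5.5 kcal/mol; this step is among those counted and lies inside that span. For a further step of this class, take 7.3 kcal/mol off the value at B3LYP/def2-SVP, and the result estimates its reaction energy at B3LYP-D3(BJ)/def2-SVP; the margin is 2.2 kcal/mol (how far the span above reaches from its median); the margin tells how well the one level can stand in for the other in this class, not how accurate either is. This step by the rule: -52.5 kcal/mol less 7.3 kcal/mol comes to -59.8 kcal/mol; the value computed at B3LYP-D3(BJ)/def2-SVP is -59.6 kcal/mol; the difference, 0.2 kcal/mol, is inside the margin.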